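Student: How far does the barrier of this step differ from one level of theory to the next?

Tutor: Look at the step as drawn: `FC(F)(F)/[CH:7]=[CH:5]/CCC/[CH:6]=[CH:3]/[C:2](F)=[CH2:4]>>FC(F)(F)[C@@H:7]1[CH2:4][C:2](F)=[CH:3][C@@H:6]2CCC[C@H:5]21`. C7 carries the trifluoromethyl group and is double-bonded to C5. C2 carries a fluorine atom and is double-bonded to the methylene end, C4. Its other neighbour, C3, is double-bonded to C6. A chain of three methylene groups links C5 to C6.

Now compare the two sides. C4-C7 forms and C6-C5 forms, so two bonds form. C2-C3 rises to a double bond, while C4-C2, C3-C6 and C7-C5 each drop to a single bond. In the product, C7 still carries the trifluoromethyl group and C2 still carries the fluorine atom. The product as drawn holds a six-membered ring fused to a five-membered ring.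

The step drawn here, read from left to right, is an intramolecular Diels-Alder reaction.

The saddle point and the minima on both sides were optimised at B3LYP-D3(BJ)/def2-SVP in gas phase, and every other level here is a single point on those geometries. At that saddle point the two rings meet at a reacting carbon-carbon bond, and the ring fusion is trans.

So two questions are open. How high is the barrier on these structures? And what does each of the other levels give for it?

Here the level is B3LYP-D3(BJ)/def2-SVP in the gas phase, energies are told in electronic energy and a barrier is measured from the reactant at its lowest located minimum, save where something else is named. For this step the calculation finds a barrier that comes to 23.1 kcal/mol above the reactant at its lowest located minimum, in electronic energy at B3LYP-D3(BJ)/def2-SVP in the gas phase. The first single point gives a barrier that comes to 29.7 kcal/mol above the reactant at its lowest located minimum, in electronic energy at B3LYP/def2-SVP//B3LYP-D3(BJ)/def2-SVP in the gas phase. The next single point yields a barrier that comes to 24.8 kcal/mol above the reactant at its lowest located minimum, in electronic energy at M06-2X/6-31G(d)//B3LYP-D3(BJ)/def2-SVP in the gas phase. The last one gives a barrier that comes to 26.6 kcal/mol above the reactant at its lowest located minimum, in electronic energy at ωB97X-D/def2-SVP//B3LYP-D3(BJ)/def2-SVP in the gas phase.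

Now the reaction energies, with the levels in the same order. The level of the geometries gives a reaction energy that comes to -34.7 kcal/mol between the reactant and the product, each at its lowest located minimum, in electronic energy at B3LYP-D3(BJ)/def2-SVP in the gas phase. The first single point yields a reaction energy that comes to -29.6 kcal/mol between the reactant and the product, each at its lowest located minimum, in electronic energy at B3LYP/def2-SVP//B3LYP-D3(BJ)/def2-SVP in the gas phase. The next one gives a reaction energy that comes to -41.2 kcal/mol between the reactant and the product, each at its lowest located minimum, in electronic energy at M06-2X/6-31G(d)//B3LYP-D3(BJ)/def2-SVP in the gas phase. The last one yields a reaction energy that comes to -43.3 kcal/mol between the reactant and the product, each at its lowest located minimum, in electronic energy at ωB97X-D/def2-SVP//B3LYP-D3(BJ)/def2-SVP in the gas phase.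

That leaves your question in its exact form: how large is each shift in the barrier, set against the level of the geometries? What does the dispersion term do on these structures? At B3LYP-D3(BJ)/def2-SVP, in electronic energy, the D3(BJ) dispersion term lowers the barrier, counted from the reactant at its lowest located minimum, by 6.6 kcal/mol. For the next level, with B3LYP-D3(BJ)/def2-SVP as the reference, M06-2X/6-31G(d)//B3LYP-D3(BJ)/def2-SVP gives a barrier, counted from the reactant at its lowest located minimum, that is 1.7 kcal/mol higher, in electronic energy in the gas phase. And for the last, with B3LYP-D3(BJ)/def2-SVP as the reference, ωB97X-D/def2-SVP//B3LYP-D3(BJ)/def2-SVP gives a barrier, counted from the reactant at its lowest located minimum, that is 3.5 kcal/mol higher, in electronic energy in the gas phase.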